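Which groups sit on or next to the reacting atoms? The step as drawn is `C[C:5]#[N+:2][CH2-:9].C[C:1]#[C:4]c1cccc(C#N)c1>>C[C:5]1=[N:2][CH2:9][C:1](C)=[C:4]1c1cccc(C#N)c1`.

In one partner, `C[C:5]#[N+:2][CH2-:9]`, a methyl group sits on C5, and C5 is joined by a triple bond to N2. N2 carries the formal positive charge and is joined by a single bond to C9, a methylene end with two hydrogens and the formal negative charge. In the other partner, `C[C:1]#[C:4]c1cccc(C#N)c1`, C1 and C4 are the two carbons of the triple bond, and neither carries a hydrogen. A methyl group sits on C1 and a phenyl ring sits on C4. That phenyl ring bears a cyano group at a position meta to C4.

The step drawn here, read from left to right, is a 1,3-dipolar cycloaddition of a nitrile ylide to an alkyne.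

Which atoms meet? The chain of C5, N2 and C9 offers its two carbon ends to the two alkyne carbons. Two bonds form, and none breaks. The new bond C5-C4 joins the methyl-bearing carbon of the ylide to the alkyne carbon that bears the phenyl ring. The new bond C9-C1 joins the methylene end to the alkyne carbon that bears the methyl group.

What becomes of the multiple bonds of the partners? C4-C1, a triple bond in the alkyne, is drawn as a double bond in the product. The triple bond between nitrogen and the methyl-bearing carbon of the ylide is likewise drawn as a double bond there. The formal charges of the ylide are gone, and the product is drawn neutral.

What does the product carry? The product `CC1=NCC(C)=C1c1cccc(C#N)c1` holds a five-membered ring of four carbons and one nitrogen. Read with its labels, it is `C[C:5]1=[N:2][CH2:9][C:1](C)=[C:4]1c1cccc(C#N)c1`, and the ring runs C5, N2, C9, C1, C4 and back to C5. Each group stays on the atom that bore it: a methyl group on C5, a methyl group on C1, the phenyl ring on C4. C9 keeps its two hydrogens and stands between N2 and C1. The phenyl ring on C4 has a methyl-bearing ring carbon on each side, C5 and C1. The cyano group on the phenyl ring is drawn alike on both sides of the arrow.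

A bond's progress is the share made of its change in Wiberg bond order from end to end of the path; the energies, electronic, in the gas phase, at B3LYP-D3(BJ)/def2-SVP, count from the complex of the two partners. 11.1 kcal/mol up to the saddle point, -84.2 kcal/mol from end to end of the path. The saddle point has C5-C4 at 2.50 Å (bond order 0.16) and C9-C1 at 2.45 Å (bond order 0.22).

On the mean the two forming bonds have come 18% of their way at the saddle point; the 207 steps of its class computed alike show a median of 19%, eight of ten between 16% and 20%: this step lies inside that span. Halved at the median of their reaction energies, -86.8 kcal/mol, these steps show a median of 18% at the saddle points of the more downhill half and of 19% in the other half: within a point of each other: in this class the two halves do not part; this step is of the less downhill half. Its class beside two others computed alike, in the order of their median reaction energies; each gives that median and the median of how far the bonds have come at the saddle points: this step's class, 207 steps: -86.8 kcal/mol, 19%; a propargyl Claisen-type [3,3]-sigmatropic rearrangement to an allene, 206 steps: -23.6 kcal/mol, 39%; a retro-Diels-Alder loss of an alkene from a bicyclooctadiene to an arene, 125 steps: -4.9 kcal/mol, 51%. A next step of this step's class has 3 points to allow for around the class's median: eight of ten or more of its steps keep within that.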